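`CS[C:8](=[S:4])[O:2][CH2:7][CH2:3]CC#N>>CS[C:8]([SH:4])=[O:2].N#CC[CH:3]=[CH2:7]`

`CS[C:8](=[S:4])[O:2][CH2:7][CH2:3]c1ncco1>>CS[C:8]([SH:4])=[O:2].c1coc([CH:3]=[CH2:7])n1`

The pair shown is made of two reactions of a single class: each time, from left to right as drawn, a Chugaev elimination.

The cyanomethyl member and the oxazol-2-yl member share the same working part: C8 carries a methylthio group, is double-bonded to S4 and single-bonded to O2, O2 is joined to the methylene carbon C7, and C7 is joined to C3, which carries H3. That one molecule is all that stands on the left-hand side of each reaction. On the right-hand side of each stand two molecules: a carbonyl compound with the former H3 now on S4, and an alkene built on C3 and C7. The new bond is H3-S4. H3-C3 and C7-O2 are gone. C3-C7 rises to a double bond. O2-C8 rises to a double bond. C8-S4 drops to a single bond.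

One group is changed. The cyanomethyl member has a methylene carbon on C3, and that carbon carries the cyano group, which leaves the cyano group one carbon removed from C3. The oxazol-2-yl member has its ring joined directly to C3, through the ring carbon between nitrogen and oxygen. In both members the group stands on C3 on both sides of the reaction, on an atom whose bonds change: a saturated carbon on the left-hand side, an alkene carbon on the right-hand side.

The same structures, optimised at B3LYP-D3(BJ)/def2-SVP, are used for both kinds of energy, and the harmonic frequencies come from that level; a reaction energy is, for both members, the difference between the separate, relaxed molecules of the two sides, left-hand side subtracted from right-hand side; lower means more negative or less positive, and a lower member is named only where the two differ by more than 1.0 kcal/mol; only the kind of energy changes; level and medium stay B3LYP-D3(BJ)/def2-SVP and the gas phase; in the free energies the temperature is 298.15 K and each molecule is an ideal gas at 1 atm; two product molecules have more free motion than the one reactant had, and only the free energy counts that gain of entropy.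

Taken in electronic energy, the reaction energy is 16.0 kcal/mol in the cyanomethyl member's case and 12.8 kcal/mol in the oxazol-2-yl member's; the difference comes to 3.2 kcal/mol, and the lower value belongs to the oxazol-2-yl member.

The cyanomethyl member has a reaction energy of -2.4 kcal/mol in free energy, the oxazol-2-yl member one of -5.9 kcal/mol; the oxazol-2-yl member's reaction energy is the lower of the two, by 3.5 kcal/mol.

The difference, the oxazol-2-yl member's reaction energy less the cyanomethyl member's, is itself a reaction energy: that of a formal exchange, the oxazol-2-yl member's reaction run forwards and the cyanomethyl member's run backwards.

From electronic energy to free energy, -18.4 kcal/mol is the shift of the cyanomethyl member's reaction energy and -18.7 kcal/mol that of the oxazol-2-yl member's: the difference goes from -3.2 kcal/mol to -3.5 kcal/mol, a change of 0.3 kcal/mol.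

The count for this class covers 124 pairs built from 141 reactions: the median sizes are 18.4 kcal/mol for the shift of a reaction energy and 0.6 kcal/mol for the change of a difference; in eight pairs out of ten the change stays at 1.0 kcal/mol or less; a lower member can be named in electronic energy in 96 pairs: in free energy the same member is lower in 85, the other in none, and the call is too close in 11; the pairs counted for the class include this pair.

For a pair of the class that was not counted, the difference in free energy can be put equal to the one in electronic energy, a rule that is off by 1.0 kcal/mol or less eight times out of ten; in 85 of the 96 ranked pairs the lower member stays the same; a difference changes by 0.6 kcal/mol in the median, a reaction energy on its own shifts by 18.4 kcal/mol: at least twice as much; the accuracy of the harmonic treatment is not what these counts test.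

Held against that rule, this pair's difference changes by 0.3 kcal/mol, within the rule's 1.0 kcal/mol; and the oxazol-2-yl member keeps the lower reaction energy from electronic energy to free energy.

How often such an estimate holds was counted on some computed cases of the class; for further cases it may hold less often.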